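The step `O=C[C@@H]1[C@H](Cl)[C@H:3]2[C:5](=O)[O:6][C@@H:2]1[CH:9]=[CH:8]2>>O=[C:5]=[O:6].O=C[C@@H]1[C@H](Cl)[CH:3]=[CH:8][CH:9]=[CH:2]1` starts from a bicyclic lactone with C3 and C2 at its two bridgeheads. C3 carries the carbonyl carbon C5 and is bonded to the carbon bearing the chlorine atom. C2 carries the ring oxygen O6 and is bonded to the carbon bearing the formyl group. C8 and C9 form the carbon-carbon double bond that links the two bridgeheads, with C8 on C3 and C9 on C2. Across the arrow, C3-C5 breaks and C2-O6 breaks, and the C5-O6 unit leaves as carbon dioxide. O6-C5 rises to a double bond in the departing molecule. C3-C8 and C9-C2 each rise to a double bond, and C8-C9 drops to a single bond, so the remaining six-membered carbon ring is a diene with the chlorine atom and the formyl group on adjacent carbons. The step drawn here, read from left to right, is a retro-Diels-Alder loss of carbon dioxide from the bicyclic adduct of a 2-pyrone and an alkene. The saddle point and the minima on both sides were optimised at B3LYP-D3(BJ)/def2-SVP, and each further level is a single point on those geometries. How high does the barrier come out at each level, and what reaction energy stands beside it? Energies are given in electronic energy at B3LYP-D3(BJ)/def2-SVP in the gas phase and a barrier is counted from the reactant at its lowest located minimum, unless something else is named. The calculation gives a barrier of 34.0 kcal/mol at B3LYP-D3(BJ)/def2-SVP in the gas phase, in electronic energy, above the reactant at its lowest located minimum. Beside it stands a -6.7 kcal/mol reaction energy at B3LYP-D3(BJ)/def2-SVP in the gas phase, in electronic energy, between the separate, relaxed molecules of the two sides. The second level keeps the basis set and changes the functional. This single point yields a barrier of 39.6 kcal/mol at PBE0-D3(BJ)/def2-SVP//B3LYP-D3(BJ)/def2-SVP in the gas phase, in electronic energy, above the reactant at its lowest located minimum. For the two sides of the step it returns a 0.7 kcal/mol reaction energy at PBE0-D3(BJ)/def2-SVP//B3LYP-D3(BJ)/def2-SVP in the gas phase, in electronic energy, between the separate, relaxed molecules of the two sides. Set against B3LYP-D3(BJ)/def2-SVP, PBE0-D3(BJ)/def2-SVP//B3LYP-D3(BJ)/def2-SVP raises the barrier, counted from the reactant at its lowest located minimum, by 5.6 kcal/mol; both barriers are in electronic energy in the gas phase. The third level changes both functional and basis set. Its single point yields a barrier of 40.8 kcal/mol at ωB97M-V/def2-TZVP//B3LYP-D3(BJ)/def2-SVP in the gas phase, in electronic energy, above the reactant at its lowest located minimum. Beside that barrier stands a -4.8 kcal/mol reaction energy at ωB97M-V/def2-TZVP//B3LYP-D3(BJ)/def2-SVP in the gas phase, in electronic energy, between the separate, relaxed molecules of the two sides. Set against B3LYP-D3(BJ)/def2-SVP, ωB97M-V/def2-TZVP//B3LYP-D3(BJ)/def2-SVP raises the barrier, counted from the reactant at its lowest located minimum, by 6.8 kcal/mol; both barriers are in electronic energy in the gas phase. The fourth level brings another functional and a basis set of another family. With it the step carries a barrier of 37.5 kcal/mol at ωB97X-D/6-311+G(d,p)//B3LYP-D3(BJ)/def2-SVP in the gas phase, in electronic energy, above the reactant at its lowest located minimum. The two sides are then separated by a -8.5 kcal/mol reaction energy at ωB97X-D/6-311+G(d,p)//B3LYP-D3(BJ)/def2-SVP in the gas phase, in electronic energy, between the separate, relaxed molecules of the two sides. Set against B3LYP-D3(BJ)/def2-SVP, ωB97X-D/6-311+G(d,p)//B3LYP-D3(BJ)/def2-SVP raises the barrier, counted from the reactant at its lowest located minimum, by 3.5 kcal/mol; both barriers are in electronic energy in the gas phase.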